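If two paths start from the same structure and end at the same product, what is left to tell them apart?

Let us begin with the drawing, with the reacting atoms numbered: `CC(=O)C[N+:3]([B-:6](F)(F)[CH2:5][CH:7]=[CH2:4])=[CH2:1]>>CC(=O)C[N:3]([B:6](F)F)[CH2:1][CH2:4][CH:7]=[CH2:5]`. On the left, N3 carries a positive formal charge and a double bond to the methylene carbon C1. N3 is also bonded to B6, which carries a negative formal charge, and to a short chain with a ketone group. B6 holds two fluorine atoms and an allyl group whose carbons run C5, C7, C4, with the double bond between C7 and C4.

Now read across to the right side. C4-C1 forms as the new bond, and C5-B6 breaks. The allyl group has left boron through C5 and sits on C1 through C4. C7-C5 rises to a double bond, while C4-C7 and N3-C1 each drop to a single bond. In the drawn product, both N3 and B6 are neutral, and B6 still holds its two fluorine atoms.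

The bonds that form and break lie in a ring of six atoms: C1, N3, B6, C5, C7, C4, and back to C1. Both paths make and break the same bonds, and they differ by name and by the shape of that ring at the saddle point. On the allyl shift over the boat, the six atoms lie roughly as in the boat form of cyclohexane. On the allyl shift over the chair, they lie roughly as in the chair form.

Three questions stay open. How far has C5-B6 come at each transition state? How high is each barrier? And does the one go along with the other?

We need one convention for the first of these: by bond order is meant the Wiberg bond order in the IAO basis, by charge the IAO charge, at B3LYP-D3(BJ)/def2-SVP. On what the two saddle points share, the two paths are about the same in the share of its change in bond order that C4-C1 has made, the charge on C4, the charge on C5, the charge on B6 and the charge on C1, all at the transition state. Where they part is the bond to boron. Taking the boat, C5-B6 stands at 38% of its change in bond order at the transition state of the allyl shift over the boat path. Taking the chair, C5-B6 stands at 27% of its change in bond order at the transition state of the allyl shift over the chair path.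

Now for the heights. Here the level is ωB97M-V/def2-TZVP//B3LYP-D3(BJ)/def2-SVP in the gas phase, energies are told in electronic energy and a barrier is measured from the reactant at its lowest located minimum, save where something else is named. Set side by side, from the allyl shift over the chair path to the allyl shift over the boat path the barrier in electronic energy above the reactant at its lowest located minimum at ωB97M-V/def2-TZVP//B3LYP-D3(BJ)/def2-SVP in the gas phase goes up by 8.5 kcal/mol, from 8.0 kcal/mol to 16.5 kcal/mol. On these barriers, the allyl shift over the chair path is favoured over the allyl shift over the boat path, of the paths computed. The same saddle points also have energies from the method that optimised them, and there the barrier in electronic energy above the reactant at its lowest located minimum at B3LYP-D3(BJ)/def2-SVP in the gas phase on the allyl shift over the boat path, 12.6 kcal/mol, is higher than that on the allyl shift over the chair path, 4.4 kcal/mol. The product lies at the other end of both paths, and the reaction energy in electronic energy between the reactant and the product, each at its lowest located minimum at ωB97M-V/def2-TZVP//B3LYP-D3(BJ)/def2-SVP in the gas phase on the allyl shift over the chair path, -25.3 kcal/mol, and that on the allyl shift over the boat path, -24.5 kcal/mol, are about the same.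

That leaves the third question. Does the share of its change that C5-B6 has made at the transition state go along with the barrier here?

In this pair the lower barrier in electronic energy above the reactant at its lowest located minimum at ωB97M-V/def2-TZVP//B3LYP-D3(BJ)/def2-SVP in the gas phase goes with the smaller share of its change in bond order that C5-B6 has made at the transition state.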